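`CC(C)/[CH:6]=[S+:4]/[O-:7].CCC[CH:3]=[CH2:9]>>CCC[C@@H:3]1[C@@H:6](C(C)C)[S:4][O:7][CH2:9]1`

`CC(C)/[CH:6]=[S+:4]/[O-:7].C1CC1[CH:3]=[CH2:9]>>CC(C)[C@@H:6]1[S:4][O:7][CH2:9][C@H:3]1C1CC1`

As drawn, from left to right, either reaction is a 1,3-dipolar cycloaddition of a sulfine (a thiocarbonyl oxide) to an alkene.

The single change between the two structures lies on the alkene: the propyl member carries an unbranched propyl group on C3, and the cyclopropyl member carries a cyclopropyl group, a three-membered carbon ring, on the same atom. In each member C3 is the substituted carbon of a terminal alkene, and C9 is its methylene end. The other reactant is the same in both members: a sulfine in which C6, bearing one hydrogen and an isopropyl group, is doubly bonded to S4, and S4 is bonded to O7, with a formal positive charge on S4 and a formal negative charge on O7. In both reactions two bonds form, C6-C3 and O7-C9, and no bond breaks. C6-S4 drops to a single bond, and so does C3-C9. The varied group therefore stands directly on C3, an atom that gains a bond. Each product is a saturated five-membered ring running through C3, C6, S4, O7 and C9, uncharged, with the isopropyl group on C6 and the propyl or cyclopropyl group on C3; C3 and C6 are drawn as stereocentres.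

At 1.0 kcal/mol or less a gap counts as too close to call; for either member a barrier is the height above the separated molecules; both levels use one set of geometries, optimised at B3LYP-D3(BJ)/def2-SVP; the barriers are given in electronic energy, in the gas phase.

The propyl member comes to a barrier of 19.9 kcal/mol at B3LYP/def2-SVP, the cyclopropyl member to one of 21.9 kcal/mol: the two lie 2.0 kcal/mol apart, and the propyl member has the lower barrier.

At B3LYP-D3(BJ)/def2-SVP the calculation gives 11.0 kcal/mol for the propyl member and 12.2 kcal/mol for the cyclopropyl member: the propyl member has the lower barrier, by 1.2 kcal/mol.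

Set against B3LYP/def2-SVP, B3LYP-D3(BJ)/def2-SVP moves the propyl member's barrier by -8.9 kcal/mol and the cyclopropyl member's by -9.7 kcal/mol: the gap (the cyclopropyl member's barrier less the propyl member's) goes from +2.0 kcal/mol to +1.2 kcal/mol and so moves by 0.8 kcal/mol.

With 436 pairs of 356 reactions of this class counted, a single barrier moves by a median of 10.2 kcal/mol, the gap of a pair by a median of 0.6 kcal/mol, signs left aside; eight of ten gaps stay within 1.1 kcal/mol; where the gap is called at B3LYP/def2-SVP, in 280 pairs, the order holds at B3LYP-D3(BJ)/def2-SVP in 250, turns in none and is too close to call in 30; the count takes in this pair too.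

Turning to a further pair of the class, take the gap at B3LYP/def2-SVP as the estimate of the gap at B3LYP-D3(BJ)/def2-SVP, usually to within 1.1 kcal/mol; a barrier by itself moves by 10.2 kcal/mol in the median, at least twice as far as a gap (0.6 kcal/mol); these numbers leave aside how near either level comes to the truth.

Here the gap moves by 0.8 kcal/mol, which is within the allowance of 1.1 kcal/mol; and the order stands: the lower barrier is the propyl member's at B3LYP/def2-SVP and at B3LYP-D3(BJ)/def2-SVP.

How often such an estimate holds was counted on some computed cases of the class; for further cases it may hold less often.

A basis as small as def2-SVP describes oxidised sulfur poorly. B3LYP-D3(BJ)/def2-SVP puts the barriers too low: on the same geometries ωB97M-V/def2-TZVP gives 21.8 kcal/mol for the propyl member and 23.4 kcal/mol for the cyclopropyl member.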